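`CC(=O)[N-:4]/[N+:1](C)=[N:7]/C.C/[CH:3]=[CH:2]/CC#N>>CC(=O)[N:4]1[N:1](C)[N:7](C)[C@H:3](C)[C@H:2]1CC#N`

`CC(=O)[N-:4]/[N+:1](C)=[N:7]/C.CO/[CH:2]=[CH:3]/C>>CO[C@H:2]1[N:4](C(C)=O)[N:1](C)[N:7](C)[C@@H:3]1C`

Read from left to right, both reactions drawn here are of one class: each is a 1,3-dipolar cycloaddition of an azimine to an alkene.

Same in both: the azimine, a chain of three nitrogens, N4-N1-N7. N4 carries the acetyl group and the negative charge, N1 carries a methyl group and the positive charge, and N7 carries a methyl group and is double-bonded to N1. Also the same: the alkene partner has its double bond between C3 and C2, a methyl group on C3, and its two substituents trans as drawn. In the cyanomethyl member and the methoxy member alike, two bonds form: N7-C3 and N4-C2. No bond breaks outright. N7-N1 drops to a single bond, and C3-C2 drops to a single bond. N1 and N4 lose their formal charges. The one group that is changed sits on C2, an atom that gains a bond. The cyanomethyl member has a cyanomethyl group there, joined through its methylene carbon; the methoxy member has a methoxy group, joined through its oxygen. Each product is a saturated five-membered ring of three nitrogens in a row and two carbons, with the acetyl group on N4, methyl groups on N1, N7 and C3, and the changed group on C2.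

Each structure is optimised at B3LYP-D3(BJ)/def2-SVP, and the harmonic frequencies are computed on it at the same level; all barriers here come from one level, B3LYP-D3(BJ)/def2-SVP, in the gas phase; either member's barrier starts from the separated molecules; two barriers that lie 1.0 kcal/mol or less apart count as too close to call; the zero-point-corrected energy is the electronic energy plus the zero-point energy of the harmonic vibrations. Each member's transition state is the endo one; the exo paths are not compared here. Endo and exo go by the alkene's methyl group here, and not by the group that is varied.

In electronic energy the barrier is 6.7 kcal/mol for the cyanomethyl member and 5.5 kcal/mol for the methoxy member: the methoxy member has the lower one, by 1.2 kcal/mol.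

In the zero-point-corrected energy the calculation gives 8.4 kcal/mol for the cyanomethyl member and 7.2 kcal/mol for the methoxy member; between the two lies a gap of 1.2 kcal/mol, the methoxy member being the lower.

From electronic energy to the zero-point-corrected energy the cyanomethyl member's barrier moves by +1.7 kcal/mol and the methoxy member's by +1.7 kcal/mol: taken as the methoxy member's barrier less the cyanomethyl member's, the gap is -1.2 kcal/mol before the change and after, no move to the tenth.

Over 189 counted pairs, made of 162 reactions of this class, a barrier's move has a median size of 1.7 kcal/mol, a gap's move one of 0.2 kcal/mol, and eight of ten gaps move by no more than 0.4 kcal/mol; among the 117 pairs with a called gap in electronic energy the order is the same in the zero-point-corrected energy for 112, the other way round for none and too close to call for 5; this pair is one of those counted.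

When a further pair of the class is taken up, take the gap in electronic energy as the estimate of the gap in the zero-point-corrected energy, usually to within 0.4 kcal/mol; a single barrier is another matter: its median move, 1.7 kcal/mol, is at least twice the gap's, 0.2 kcal/mol; the 0.4 kcal/mol comes from the spread of the gaps' moves and holds nothing of the error of the harmonic treatment.

Here the gap moves by 0.0 kcal/mol and so lies within the 0.4 kcal/mol that eight of ten keep; the order of the two holds, with the methoxy member the lower in electronic energy as in the zero-point-corrected energy.

How often such an estimate holds was counted on some computed cases of the class; for further cases it may hold less often.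

Outside that comparison, on the same geometries, the more reliable ωB97M-V/def2-TZVP gives electronic barriers of 14.4 kcal/mol for the cyanomethyl member and 14.2 kcal/mol for the methoxy member. By those values the two barriers are too close to rank. With zero-point energy, by the same corrections as above, they become 16.1 kcal/mol for the cyanomethyl member and 15.9 kcal/mol for the methoxy member, so there the two barriers are too close to rank.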